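Before any number is trusted, what do the drawn structures say? The reactant `C/[CH:1]=[CH:7]/[CH:4]=[C:5]=N` is an open chain. C1 bears a methyl group and is doubly bonded to C7. C7 is singly bonded to C4, and C4 is doubly bonded to C5, which in turn carries a double bond to the terminal nitrogen. The product `[H]/N=[C:5]1/[CH:4]=[CH:7][CH:1]1C` is a ring of four carbon atoms, with the methyl group still on C1 and the nitrogen still doubly bonded to C5, outside the ring.

What has to happen between the two drawings? C1-C5 forms, the one new bond of the step. C4-C5 drops to a single bond, C4-C7 rises to a double bond, and C7-C1 drops to a single bond. At the saddle point the reacting atoms C1, C7, C4 and C5 make up a ring of four atoms.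

Where do the geometries come from? The saddle point and the minima on both sides of it were optimised at B3LYP-D3(BJ)/def2-SVP in the gas phase; each of the other levels is a single point on those same structures. A convention for the energies is needed next: unless something else is named, an energy here is an electronic energy at B3LYP-D3(BJ)/def2-SVP in the gas phase, and a barrier is counted from the minimum at the reactant end of the path.

Two things are then open. How high is the barrier of this ring closure? And by how much does that number move when the level is changed while the structures stay as they are?

The shifts come ahead of the values. What does the dispersion term contribute on its own? According to the calculation, at B3LYP-D3(BJ)/def2-SVP, in electronic energy, the D3(BJ) dispersion term moves the barrier, counted from the minimum at the reactant end of the path, by 0.8 kcal/mol, which counts as about the same. What happens on going to the other level, with its own basis set? Here in electronic energy in the gas phase, the change from B3LYP-D3(BJ)/def2-SVP to ωB97M-V/def2-TZVP//B3LYP-D3(BJ)/def2-SVP moves the barrier, counted from the minimum at the reactant end of the path, by 0.2 kcal/mol, which counts as about the same.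

With the shifts known, what are the barriers themselves, level by level? For this closure, the barrier in electronic energy above the minimum at the reactant end of the path in the gas phase, always with the saddle point and the minima on both sides as optimised at B3LYP-D3(BJ)/def2-SVP, comes to 32.6 kcal/mol at B3LYP-D3(BJ)/def2-SVP, 33.4 kcal/mol at B3LYP/def2-SVP and 32.8 kcal/mol at ωB97M-V/def2-TZVP.

One question is left: where does the four-membered ring lie in energy against the open chain? The geometry's own level yields a 3.1 kcal/mol reaction energy in electronic energy between the minima at the two ends of the path at B3LYP-D3(BJ)/def2-SVP in the gas phase. With the dispersion term left out, the result is a 4.0 kcal/mol reaction energy in electronic energy between the minima at the two ends of the path at B3LYP/def2-SVP//B3LYP-D3(BJ)/def2-SVP in the gas phase. The remaining level returns a -0.3 kcal/mol reaction energy in electronic energy between the minima at the two ends of the path at ωB97M-V/def2-TZVP//B3LYP-D3(BJ)/def2-SVP in the gas phase.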